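`C#C/[C:8](C)=[C:11](/C)[O:7][NH2:6]>>[H]/[N:6]=[O+:7]/[C-:11](C)[C@@H:8](C)C#C` is the first reaction, and five of its atoms are named here. C8 and C11 are the two carbons of the double bond in the reactant `C#C/[C:8](C)=[C:11](/C)[O:7][NH2:6]`. C8 bears a methyl group and an ethynyl group; C11 bears a methyl group and the oxygen O7. O7 links C11 to the nitrogen N6, and N6 is an amino nitrogen with two hydrogens, one of them H6. The molecule is an enyne whose alkene carries an aminooxy group on the carbon remote from the triple bond. `C/[C:4]([C:14](=[O:13])[NH2:2])=[C:3](/C)N>>C[C:4](=[C:14]=[O:13])[C:3](C)(N)[NH2:2]` is the second reaction, again with five named atoms. C3 and C4 are the carbons of the double bond in its reactant `C/[C:4]([C:14](=[O:13])[NH2:2])=[C:3](/C)N`. C3 bears a methyl group and an amino group whose nitrogen has no label; C4 bears a methyl group and the carbonyl carbon C14. C14 belongs to a primary amide: it is doubly bonded to the oxygen O13 and singly bonded to the amino nitrogen N2. The molecule is an enamine and an unsaturated amide in one.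

In the first reaction one bond forms and one bond breaks. H6 leaves N6 and arrives at C8: N6-H6 breaks and C8-H6 forms. C11-C8 drops to a single bond. In the product `[H]/[N:6]=[O+:7]/[C-:11](C)[C@@H:8](C)C#C` C8 is a saturated stereocentre holding the methyl group, the ethynyl group, the former H6 and C11. C11 is drawn with a negative formal charge and O7 with a positive one; O7 is drawn doubly bonded to N6, and N6 keeps one hydrogen. The bond from C11 to O7 is drawn single on both sides of the arrow, and the ethynyl group and both methyl groups pass through untouched. New at the end are a carbon-hydrogen bond, a stereocentre and a pair of formal charges; gone are the alkene and one nitrogen-hydrogen bond.

In the second reaction, too, one bond forms and one bond breaks. N2 moves with both of its hydrogens from C14 to C3: C14-N2 breaks and C3-N2 forms. C4-C3 drops to a single bond, and C14-C4 rises to a double bond. In the product `C[C:4](=[C:14]=[O:13])[C:3](C)(N)[NH2:2]` C3 is a saturated carbon holding a methyl group, two amino groups and C4, while C4, C14 and O13 make up a ketene with two double bonds in a row. O13 is drawn doubly bonded to C14 on both sides of the arrow. At the saddle point four of the five named atoms, N2, C3, C4 and C14, form a ring, and the bond from C14 to O13 lies outside it. New at the end are a carbon with two amino groups and the ketene; gone are the alkene and the amide.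

The drawings share several features. Each reactant is an alkene with four substituents, two of them methyl groups, with a heteroatom on one alkene carbon and an unsaturated carbon group on the other. In each, a group migrates onto an alkene carbon, and the double bond between the two alkene carbons is drawn single afterwards. They also part in several respects. The migrating group is a single hydrogen in the first reaction and a whole amino group in the second; it departs from nitrogen in the first and from a carbonyl carbon in the second. The first product is drawn with formal charges and a stereocentre, the second product with neither. The triple bond of the first reactant is a bystander, whereas the carbonyl group of the second reactant ends up inside the ketene. Read off the lists of changing bonds, one or more of the bonds that form or break in the first reaction end at a hydrogen atom, in the second reaction none does; both start from one molecule and end as one.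

Each barrier is counted from the minimum at the reactant end of the path; all stand at ωB97M-V/def2-TZVP on geometries from B3LYP-D3(BJ)/def2-SVP in the gas phase. Zero-point and thermal terms come from a frequency calculation at B3LYP-D3(BJ)/def2-SVP, at 298.15 K. The first reaction's barrier in kcal/mol: electronic energy 48.2; with zero-point energy 44.9; enthalpy 44.3; free energy (harmonic, 1 atm) 46.0; free energy (low modes after Grimme, 1 M) 45.7. For the second reaction, in kcal/mol: 45.7 in electronic energy, 44.3 with zero-point energy, 44.0 as an enthalpy, 44.8 as a free energy (harmonic, 1 atm), 44.6 as a free energy (low modes after Grimme, 1 M). From 1 atm to 1 M neither free-energy barrier moves: in each reaction one species becomes one saddle point. Apart from the standard state, the last step moves the first reaction's barrier by -0.3 and the second's by -0.2 kcal/mol: the low modes' treatment after Grimme.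

The transfer of H6 from N6 to C8 has relatives among computed reactions: the first reaction's zero-point step, -3.3 kcal/mol, lies between the first and the last tenth of the 268 reactions from one molecule, where a hydrogen goes from nitrogen to carbon: median -3.8, first and last tenth -5.5 and -2.9 kcal/mol. For the amino shift through the ring of N2, C3, C4 and C14, -1.4 kcal/mol is the second reaction's zero-point step; the 2,894 reactions from one molecule with no hydrogen among the atoms whose bonds form or break, whose changing bonds close a ring of four, have a median of -1.9, with the first tenth at -3.3 and the last at -0.8 kcal/mol: it lies between the two tenths. With the hydrogen shift set against the amino shift, zero-point energy shifts the first reaction's barrier by -3.3 and the second reaction's by -1.4 kcal/mol; 1.9 kcal/mol lies between the two steps, and the lower one is the first reaction's. Counted off the drawings, the reactant of the hydrogen shift has nine bonds to hydrogen, one at the ethynyl end, six in the methyl groups and two on the amino nitrogen, and the reactant of the amino shift has ten, six in the methyl groups and four in the two amino groups. In the computed spectra, above 2,500 cm-1 the first reaction has nine modes in the reactant and eight at the saddle point, the second ten and ten; in both the first count equals the number of bonds to hydrogen atoms. N6-H6 is the breaking bond to hydrogen, and of the two zero-point steps the modes above 2,500 cm-1 give -5.2 in the first reaction and -0.6 kcal/mol in the second, 4.6 kcal/mol apart, the lower in the first reaction; all other modes together give +1.9 in the first and -0.8 kcal/mol in the second. One reaction moves a hydrogen and the other keeps every hydrogen on its atom: the zero-point step is the lower where a hydrogen is among the atoms whose bonds form or break, as in 79 of 100 pairs of this kind. The modes above 2,500 cm-1 are the stretches of the bonds to hydrogen; in the first reaction the hydrogen whose bond breaks has no such stretch at the saddle point, and that stretch's zero-point energy comes off the barrier. Between the hydrogen shift and the amino shift, the first reaction's barrier is the higher in both: by 2.5 kcal/mol in electronic energy and by 1.1 kcal/mol in free energy (low modes after Grimme, 1 M), a gap narrower by 1.4 kcal/mol.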